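The task is to follow the step `C[Si](C)(C)Oc1ccc2[c:7]([C:6](=[O:9])[O-:10])[n:4][o:5][c:1]2c1>>C[Si](C)(C)Oc1ccc([C:7]#[N:4])[c:1]([O-:5])c1.[C:6](=[O:9])=[O:10]` along its path, bond by bond, from the reactant end to the product end, and to state its barrier and its reaction energy.

The reactant is an anion with a five-membered ring fused to a benzene ring. In `C[Si](C)(C)Oc1ccc2[c:7]([C:6](=[O:9])[O-:10])[n:4][o:5][c:1]2c1` the atoms C7, N4, O5 and C1 form a chain: C7 is bonded to N4, N4 to O5, and O5 to C1. C1 belongs to the benzene ring as well, and the remaining link from C7 back to C1 runs through an unlabelled carbon of that benzene ring. C7 bears the carboxylate group: C6 is its carbon, O9 and O10 are its oxygens, and the formal negative charge stands on O10. N4 carries no substituent, and O5 is joined only to N4 and C1. A trimethylsilyloxy group sits on the benzene ring, with one ring carbon between C1 and the carbon that bears it.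

Comparing the two sides of the drawing, two bonds must break: C6-C7 and N4-O5. On the right, `C[Si](C)(C)Oc1ccc([C:7]#[N:4])[c:1]([O-:5])c1` holds C7 and N4 as a cyano group and has O5 on C1 with the formal negative charge, and `[C:6](=[O:9])=[O:10]` is carbon dioxide, built from C6, O9 and O10.

The step drawn here, read from left to right, is a Kemp decarboxylation, in which a 1,2-benzisoxazole-3-carboxylate loses carbon dioxide as the N-O bond breaks, drawn as one step.

The terms of the answer come next. Unless something else is named, an energy here is an electronic energy at B3LYP-D3(BJ)/ma-def2-SVP (with p functions on hydrogen) in a conductor-like polarizable continuum model of acetonitrile and a barrier is counted from the minimum at the reactant end of the path; the geometries were optimised in that medium too. The bond orders are of Wiberg's kind, in the IAO basis.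

With the two breaking bonds named, the path can now be followed. Where does the transition state lie? The transition state is reached at 56% of the stretch of the path in which the bonds change. The bonds to look at in that structure are C6-C7 and N4-O5: once 56% of the stretch of the path in which the bonds change lies behind, the electronic energy at B3LYP-D3(BJ)/ma-def2-SVP (with p functions on hydrogen) in a conductor-like polarizable continuum model of acetonitrile has come to 20.1 kcal/mol above the minimum at the reactant end of the path; C6-C7 measures 1.80 Å (bond order 0.51), N4-O5 measures 2.14 Å (0.35).

For the climb to this saddle point the calculation finds a 20.1 kcal/mol barrier above the minimum at the reactant end of the path, in electronic energy at B3LYP-D3(BJ)/ma-def2-SVP (with p functions on hydrogen) in a conductor-like polarizable continuum model of acetonitrile. Beside it stands a 27.5 kcal/mol barrier above the minimum at the reactant end of the path, in electronic energy at ωB97M-V/def2-TZVP//B3LYP-D3(BJ)/ma-def2-SVP (with p functions on hydrogen) in a conductor-like polarizable continuum model of acetonitrile.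

Is the transition state early, central or late? Early or late is judged here by the bond orders: on average the two breaking bonds have come 56% of their way at the transition state (early under 40%, late over 60%), which makes it central; the place on the way, in per cent of the stretch, is a second measure.

Do the two bonds change together or one after the other? Along the path C6-C7 lags behind N4-O5. Taken bond by bond, N4-O5 has made half of its change by 43% of the stretch of the path in which the bonds change, and C6-C7 has made half of its change by 59% of that stretch.

Then the view goes again to C6-C7 and N4-O5: once 99% of the stretch of the path in which the bonds change lies behind, the electronic energy at B3LYP-D3(BJ)/ma-def2-SVP (with p functions on hydrogen) in a conductor-like polarizable continuum model of acetonitrile has come to 4.0 kcal/mol above the minimum at the reactant end of the path; C6-C7 measures 2.28 Å (bond order 0.08), N4-O5 measures 2.53 Å (0.04).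

The point at 99% of that stretch is not the path's end: its energy stands 27.6 kcal/mol above the minimum at the product end of the path. The step comes out with a -23.6 kcal/mol reaction energy between the minima at the two ends of the path, in electronic energy at B3LYP-D3(BJ)/ma-def2-SVP (with p functions on hydrogen) in a conductor-like polarizable continuum model of acetonitrile.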